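`N#CC[n:7]1[n:4][c:5](-c2ccccc2)[o:9][c:1]1=O`

The bonds to account for are C5-O9 and N7-C1, and both have to break in `N#CC[n:7]1[n:4][c:5](-c2ccccc2)[o:9][c:1]1=O>>N#CC[N-:7][N+:4]#[C:5]c1ccccc1.O=[C:1]=[O:9]`. The step drawn here, read from left to right, is a loss of carbon dioxide from a 1,3,4-oxadiazol-2(3H)-one to a nitrile imine. On the product side, no bond joins a pair of atoms that had none on the left. The starting material, `N#CC[n:7]1[n:4][c:5](-c2ccccc2)[o:9][c:1]1=O`, is a five-membered ring of two nitrogens, two carbons and one oxygen, and it carries no formal charges. By label, N7 is joined to N4, N4 to C5, C5 to O9, O9 to C1, and C1 back to N7. C1 is a carbonyl carbon, with an unlabelled oxygen double-bonded to it outside the ring. C5 carries a phenyl ring. N7 carries a methylene group, and that methylene carries the cyano group. One product, `N#CC[N-:7][N+:4]#[C:5]c1ccccc1`, is an open chain with the phenyl ring at one end and the cyano group at the other. C5 now has two neighbours, the phenyl carbon and N4. C5-N4 is drawn as a double bond in the ring and as a triple bond in the chain. N4 bears a formal plus charge and N7 a formal minus charge, which leaves the molecule neutral overall. N7 has two neighbours, N4 and the methylene carbon. The other product, `O=[C:1]=[O:9]`, is carbon dioxide, a linear three-atom molecule with C1 in the middle, O9 on one side and the former carbonyl oxygen on the other. C1-O9 rises to a double bond. One set of geometries, optimised at B3LYP-D3(BJ)/def2-SVP, serves both levels; a reaction energy is the difference between the separate, relaxed molecules of the two sides; the comparison is of electronic energies in the gas phase. The reaction energy of this step is 41.4 kcal/mol at B3LYP/def2-SVP, 45.1 kcal/mol at B3LYP-D3(BJ)/def2-SVP: a shift of +3.7 kcal/mol. Among the 111 steps counted for this class, shifts run from +3.9 kcal/mol to +5.1 kcal/mol in eight cases of ten, with a median of +4.6 kcal/mol; among those counted, this step lies under that span. For a further step of this class, the estimate of the reaction energy at B3LYP-D3(BJ)/def2-SVP is the value at B3LYP/def2-SVP plus 4.6 kcal/mol, allowing 0.7 kcal/mol, as far as that span reaches from the median; what the margin covers is the shift's spread among the counted steps, not the error of either level. On this step: 41.4 kcal/mol plus 4.6 kcal/mol gives 46.0 kcal/mol; at B3LYP-D3(BJ)/def2-SVP the calculation gives 45.1 kcal/mol; the difference, 0.9 kcal/mol, is outside the margin.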